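As drawn, `COc1ccc([N@@H+:3](C)[BH3-:9])cc1` carries a methyl group, a 4-methoxyphenyl ring and H3 on N3, and the B9 attached to N3 bears H9 among its hydrogens. Its partner is `O=[C:8]=[O:2]`. In the second member, `COc1ccccc1[N@H+:3](C)[BH3-:9]`, the same atoms carry a 2-methoxyphenyl ring. The methoxy group stands on the ring carbon next to the one bonded to N3 in this member, and opposite that carbon in the other. The varied group sits on no reacting atom; the ring that carries it is bonded to N3. The reaction is drawn for the 4-methoxyphenyl member as `COc1ccc([N@@H+:3](C)[BH3-:9])cc1.O=[C:8]=[O:2]>>COc1ccc([N:3](C)[BH2:9])cc1.O=[CH:8][OH:2]`. In both members two bonds form, H9-C8 and H3-O2, and two break, B9-H9 and H3-N3.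

The forecaster reasoned that the barrier would depend mainly on how readily H9 would leave as a hydride. A para methoxy group was thought to enrich N3 and in turn B9. The forecaster argued that an ortho oxygen would pull inductively from close by. It reasoned that this oxygen would also hold H3 in a weak internal contact that would have to be given up. The ortho group was also expected to force the ring to rotate during the approach of carbon dioxide. The forecaster concluded that the 4-methoxyphenyl member would have the lower barrier; it reasoned that each effect would add to the gap between the two.

Unless something else is named, an energy here is an electronic energy at ωB97M-V/def2-TZVP on geometries from B3LYP-D3(BJ)/def2-SVP in the gas phase and a barrier is counted from the separated molecules. On the direction of the effect: the blind forecast that the 4-methoxyphenyl member would have the lower barrier holds: the barrier in electronic energy above the separated molecules at ωB97M-V/def2-TZVP//B3LYP-D3(BJ)/def2-SVP in the gas phase for the 2-methoxyphenyl member, 24.3 kcal/mol, is higher than that for the 4-methoxyphenyl member, 22.7 kcal/mol. The blind forecast of 1.5 kcal/mol for the gap by which the 4-methoxyphenyl member would lie below the other, both barriers taken in electronic energy above the separated molecules at ωB97M-V/def2-TZVP//B3LYP-D3(BJ)/def2-SVP in the gas phase, came out 0.1 kcal/mol too small, which counts as a hit. Put as one difference between the members, the barrier in electronic energy above the separated molecules at ωB97M-V/def2-TZVP//B3LYP-D3(BJ)/def2-SVP in the gas phase of the 2-methoxyphenyl member lies 1.6 kcal/mol above that of the 4-methoxyphenyl member.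

The transition states come next, bond by bond. By bond order is meant the Wiberg bond order in the IAO basis, at B3LYP-D3(BJ)/def2-SVP. The ring stands on N3, and H3-N3 is the bond to ask about now. At the transition state of the 4-methoxyphenyl member, H3-O2 and H3-N3 are about equally far along. At the transition state of the 4-methoxyphenyl member, H9-C8 is further along than H3-N3, and H9-C8 is further along than H3-N3 at the transition state of the 2-methoxyphenyl member. B9 is bonded to N3, and B9-H9 is the bond to take up next. B9-H9 is further along than H3-N3 at the transition state of the 4-methoxyphenyl member, and at the transition state of the 2-methoxyphenyl member, H3-N3 is less advanced than B9-H9. The hydrogen H9 links the two remaining partners of the transfer. B9-H9 and H9-C8 are about equally far along at the transition state of the 4-methoxyphenyl member, and B9-H9 and H9-C8 are about equally far along at the transition state of the 2-methoxyphenyl member. Of H3-O2 in the 4-methoxyphenyl member, the calculation says that at the transition state of the 4-methoxyphenyl member, H9-C8 is further along than H3-O2, and that B9-H9 is further along than H3-O2 at the transition state of the 4-methoxyphenyl member.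

Set side by side, the two members are about the same in the mean share of their change in bond order that the four forming and breaking bonds have made, the share of its change in bond order that H3-O2 has made, the share of its change in bond order that H9-C8 has made, the share of its change in bond order that H3-N3 has made, the share of its change in bond order that B9-H9 has made and the synchronicity, all at the transition state. On the place of the saddle point along the path, the transition state is central in both members.

The step ends at `BN(C)c1ccc(OC)cc1` or `BN(C)c1ccccc1OC`, each beside `O=CO`. For these two ends, the reaction energy in electronic energy between the separate, relaxed molecules of the two sides at ωB97M-V/def2-TZVP//B3LYP-D3(BJ)/def2-SVP in the gas phase for the 4-methoxyphenyl member, -0.6 kcal/mol, is lower than that for the 2-methoxyphenyl member, 1.3 kcal/mol. Another comparison of the barriers closes the account: the barrier in electronic energy above the separated molecules at B3LYP-D3(BJ)/def2-SVP in the gas phase for the 2-methoxyphenyl member, 17.0 kcal/mol, is higher than that for the 4-methoxyphenyl member, 15.1 kcal/mol.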